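`C=C/[CH:8]=[N+:4](/C)[CH2-:7].CO[CH:5]=[CH2:9]`

The bonds to be made are C8-C9 and C7-C5, and the drawing to read them from is `C=C/[CH:8]=[N+:4](/C)[CH2-:7].CO[CH:5]=[CH2:9]>>C=C[C@@H:8]1[N:4](C)[CH2:7][C@@H:5](OC)[CH2:9]1`. The step drawn here, read from left to right, is a 1,3-dipolar cycloaddition of an azomethine ylide to an alkene.

The ylide is `C=C/[CH:8]=[N+:4](\[CH2-:7])C`. Its C8 has one hydrogen and the vinyl group, and it is double-bonded to N4. N4 holds the positive formal charge and a methyl group, and its third neighbour, C7, is a methylene carbon with the negative formal charge. The alkene is `[CH2:9]=[CH:5]OC`. Its C5 has one hydrogen and the methoxy group, and C9 is the methylene end. On the way to the product, C8-N4 drops to a single bond, and C9-C5 drops to a single bond. The product is `C=C[C@H:8]1[CH2:9][C@H:5](OC)[CH2:7][N:4]1C`, a neutral five-membered ring of N4, C7, C5, C9 and C8, with both formal charges gone. C8 and C5 are its two stereocentres. At the saddle point the reacting atoms form a ring of five atoms, and the methoxy group is the reference for calling this transition state endo.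

No structure was relaxed in a solvent model: each such model acts on the gas-phase geometries as they are; each barrier stands above the separated molecules; all barriers rest on electronic energies from B3LYP-D3(BJ)/def2-SVP. In the gas phase this step's barrier is 3.0 kcal/mol; in a conductor-like polarizable continuum model of acetonitrile it is 5.1 kcal/mol, and the shift is +2.1 kcal/mol. Among the steps counted for the class, 112 in all, this change of medium moves the barrier by +2.4 kcal/mol in the median; +1.7 kcal/mol to +3.5 kcal/mol covers eight of ten steps; this step, itself counted, lies within that span. With a further step of the class in view, add 2.4 kcal/mol to its barrier in the gas phase to estimate the one in the conductor-like model of acetonitrile; the margin on that is 1.1 kcal/mol (so far does the span reach from its median); the margin speaks of the shift alone and leaves open whether the continuum model is right. Carried out on this step, the rule gives 3.0 kcal/mol plus 2.4 kcal/mol, that is 5.4 kcal/mol; the barrier computed in the conductor-like model of acetonitrile is 5.1 kcal/mol; the gap, 0.3 kcal/mol, lies inside the margin; with nothing added the gap would be 2.1 kcal/mol.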